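The forecaster could see the structures and the list of bonds that change. It could see no energy, no distance and no bond order from the calculation.

The step as drawn is `O=C(C(F)(F)F)[C@@H:4]1[CH:9]=[CH:2][CH2:1][O:5][S@@:6]1=O>>O=C(C(F)(F)F)/[CH:4]=[CH:9]\[CH:2]=[CH2:1].O=[S:6]=[O:5]`.

The step drawn here, read from left to right, is a retro-hetero-Diels-Alder loss of sulfur dioxide from a sultine to a diene.

What do the structures show? The ring holds six atoms: S6, C4, C9, C2, C1 and O5. C4 carries the trifluoroacetyl group and is bonded to S6 and C9. C1 is a methylene end, bonded to C2 and O5, and a double bond joins C9 and C2. S6 carries a second oxygen outside the ring. Two bonds break, C4-S6 and C1-O5. C9-C2 drops to a single bond, while C4-C9 and C2-C1 rise to double bonds. O5-S6 rises to a double bond in the sulfur dioxide that leaves.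

How long should the two breaking bonds be at the transition state? The forecaster judged C4-S6 to be inherently long and weak. It expected the trifluoroacetyl group to stabilize any developing negative or radical character at C4. It also expected that group to conjugate with the new C4-C9 double bond. The forecaster reasoned that C4-S6 should therefore be stretched well beyond its normal length. To the forecaster C1-O5 was a stronger single bond to a simple methylene, and it expected that bond to stretch only moderately.

Where on the path should the transition state lie? The forecaster concluded that substantial stretching on the sulfur side and modest stretching on the oxygen side would place it near the middle, neither clearly early nor clearly late.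

What of the barrier? The forecaster reasoned that the diene would gain conjugation and that sulfur dioxide would leave as a stable, relaxed molecule. It concluded that the step should not be strongly uphill on the electronic surface. It also expected the barrier to lie under that of analogous extrusions lacking an activating acyl group.

What connects the two ends of the step? The calculation locates a saddle point with a single imaginary frequency of 361i cm-1. The path has a single stage.

Now the sulfur side of the ring. The optimised structures have C4-S6 measuring 1.97 Å at the reactant end of the path and C4-S6 measuring 2.57 Å at the transition state. The forecast of 2.50 Å for C4-S6 is 0.07 Å shorter than the calculated value and counts as a hit.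

Next comes the oxygen side. Here the optimised structures have C1-O5 measuring 1.45 Å at the reactant end of the path and C1-O5 measuring 1.92 Å at the transition state. The forecast of 2.05 Å for C1-O5 is 0.13 Å longer than the calculated value and counts as a hit.

Distances alone leave the bonding open, and the next question concerns the electrons shared between the atoms. By bond order is meant the Wiberg bond order in the IAO basis, by charge the IAO charge, at B3LYP-D3(BJ)/def2-SVP. The bond order of C4-S6 at the transition state, 0.26, is smaller than that of C1-O5, 0.43. Around the ring the calculation has a bond order of 1.35 for C4-C9 at the transition state and a bond order of 1.34 for C2-C1, beside a bond order of 1.50 for C9-C2. C4-S6 has made 65% of its change in bond order, and C1-O5 has made 52% of its change in bond order. On average the two breaking bonds stand at 59% of their change in bond order. The saddle point also shows a synchronicity of 0.89 at the transition state. On its place along the path, the blind forecast that the transition state would be central holds: this is a central transition state.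

That leaves the energy. What follows is electronic energy with zero-point energy at ωB97M-V/def2-TZVP on geometries from B3LYP-D3(BJ)/def2-SVP in the gas phase wherever nothing else is named, with each barrier counted from the reactant at its lowest located minimum. This step's numbers are for its exo transition state. The step comes with a -0.3 kcal/mol reaction energy in electronic energy with zero-point energy between the separate, relaxed molecules of the two sides at ωB97M-V/def2-TZVP//B3LYP-D3(BJ)/def2-SVP in the gas phase.

How high is the climb to the saddle point? On the geometries optimised at B3LYP-D3(BJ)/def2-SVP, the saddle point's and those of the minima on both sides, the barrier in electronic energy with zero-point energy above the reactant at its lowest located minimum in the gas phase comes to 15.4 kcal/mol at B3LYP-D3(BJ)/def2-SVP, 14.8 kcal/mol at B3LYP-D3(BJ)/6-31G(d), 19.8 kcal/mol at PBE0-D3(BJ)/def2-TZVP, 24.4 kcal/mol at ωB97X-D/def2-SVP and 22.8 kcal/mol at ωB97M-V/def2-TZVP. The blind forecast of 27.0 kcal/mol for the barrier in electronic energy with zero-point energy above the reactant at its lowest located minimum at ωB97M-V/def2-TZVP//B3LYP-D3(BJ)/def2-SVP in the gas phase lies 4.2 kcal/mol over the calculated value.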